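The reaction as drawn: `[CH:8]#[N+:9][S-:3].CC/[CH:7]=[CH:5]/C=O>>CC[C@H:7]1[S:3][N:9]=[CH:8][C@@H:5]1C=O`. The step drawn here, read from left to right, is a 1,3-dipolar cycloaddition of a nitrile sulfide to an alkene.

On the alkene, C7 carries an ethyl group and one hydrogen, and C5 carries an aldehyde group and one hydrogen, so the two ends of the double bond are different. The aldehyde carbon is joined directly to C5, which places its carbon-oxygen double bond next to the alkene. The ethyl and aldehyde groups stand trans across C5-C7 as drawn. The other partner is a chain of three atoms, running C8, N9, S3. C8 carries one hydrogen and no other group, and N9 and S3 carry no substituent at all. N9 bears a formal positive charge and S3 a formal negative charge. C8-N9 is drawn as a triple bond, and a single bond joins the nitrogen to the sulfur.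

The two ends of this chain are the atoms that meet the alkene, and the nitrogen in the middle takes on no new partner. C8-C5 forms, joining the hydrogen-bearing end of the chain to the alkene carbon with the aldehyde group. S3-C7 forms, joining the sulfur to the alkene carbon with the ethyl group. Two bonds form and none breaks. C8-N9 drops to a double bond, and C5-C7 drops to a single bond. The product has a new five-membered ring and no formal charges, and C5 and C7 are now both stereocentres, each bearing one hydrogen and its original group.

Electronic energies in the gas phase, barriers from the separated molecules; both levels on geometries from B3LYP-D3(BJ)/def2-SVP. This step's barrier is 2.4 kcal/mol at B3LYP-D3(BJ)/def2-SVP and 6.3 kcal/mol at ωB97M-V/def2-TZVP: it moves by +3.9 kcal/mol. The 453 steps of its class computed alike show +5.1 kcal/mol in the median for that change, eight of ten between +4.1 kcal/mol and +6.2 kcal/mol: this step lies under the lower end of that span. Add the class's median to a barrier at B3LYP-D3(BJ)/def2-SVP: in eight of ten or more of these steps the sum lay within 1.1 kcal/mol of the barrier at ωB97M-V/def2-TZVP; on a next step of the class allow for as much. Held against this step: the sum, 7.5 kcal/mol, lies 1.2 kcal/mol from the barrier at ωB97M-V/def2-TZVP, 6.3 kcal/mol: outside the allowance.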